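`C[C@@H]1[O:1][CH2:4][C@@H:5]1[O:2]C`

Which groups sit at the reacting atoms? C5 carries a methoxy group, whose oxygen is O2, and one hydrogen; its other ring neighbour, beside C4, carries a methyl group and one hydrogen. C4 is a methylene carbon between O1 and C5. The step as drawn is `C[C@@H]1[O:1][CH2:4][C@@H:5]1[O:2]C>>C[C@@H]1[O:1][C@@H:5]1[CH2:4][O:2]C`. The steps classed with this one are steps that start from one molecule, taken from two public data sets and computed anew; they share one pattern of bonds with it: two carbon-oxygen bonds form and two carbon-oxygen bonds break. In the steps of one class the same bonds change and the same ones share an atom; the members have at most 9 non-hydrogen atoms.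

What is the starting molecule? It is a saturated four-membered ring of three carbons and one oxygen, O1, and the methyl-bearing carbon closes that ring through its bond to O1.

Which bonds change between the labelled atoms? C4-O1 breaks, which opens the ring at the methylene carbon. O2-C5 breaks, which takes the methoxy group off C5. O2-C4 forms and C5-O1 forms, and the two oxygens have traded carbons: O1 is now bonded to C5, and O2 to C4. At the saddle point the reacting atoms O1, C4, O2 and C5 form a ring of four atoms.

What is new in the product? A three-membered ring of O1, C5 and the methyl-bearing carbon is new, and C5 now bears a methoxymethyl group, made up of C4, O2 and the methyl on O2.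

On geometries from B3LYP-D3(BJ)/def2-SVP throughout: electronic energies in the gas phase, with barriers from the minimum at the reactant end of the path. From M06-2X/def2-TZVP to ωB97M-V/def2-TZVP this step's barrier goes from 89.2 kcal/mol to 84.5 kcal/mol: by -4.7 kcal/mol. For that change the class's median is -5.4 kcal/mol over 127 steps computed alike; eight of ten lie between -6.3 kcal/mol and -3.8 kcal/mol; this step lies inside that span. For a next step of this class computed alike, add the class's median to its barrier at M06-2X/def2-TZVP and allow 1.6 kcal/mol either way for the barrier at ωB97M-V/def2-TZVP: the sum lay that near in eight of ten or more of the steps counted. If nothing is added, this step's barrier at M06-2X/def2-TZVP is 4.7 kcal/mol off the one at ωB97M-V/def2-TZVP; with the median added the sum reads 83.8 kcal/mol and misses by 0.7 kcal/mol: within the allowance. The 127 steps counted include this step.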